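`C[Si](C)(C)/[CH:6]=[CH:8]\[CH:5]=[CH:2]/[CH:7]=[CH2:9]>>C[Si](C)(C)[C@@H:6]1[CH2:9][CH:7]=[CH:2][CH:5]=[CH:8]1`

`CC(=O)/[CH:6]=[CH:8]\[CH:5]=[CH:2]/[CH:7]=[CH2:9]>>CC(=O)[C@H:6]1[CH2:9][CH:7]=[CH:2][CH:5]=[CH:8]1`

As drawn, from left to right, either reaction is a 6 pi electrocyclic ring closure.

The two structures differ in one group on C6: a trimethylsilyl group in the trimethylsilyl member, an acetyl group in the acetyl member. In the trimethylsilyl member, silicon is bonded directly to C6 and carries three methyl groups. In the acetyl member, the carbonyl carbon is bonded to C6 and carries an oxygen atom and a methyl group. The rest of each reactant is the same: an open chain of six carbon atoms with three conjugated double bonds. The chain runs C6, C8, C5, C2, C7, C9, with double bonds C8-C6, C2-C5 and C9-C7, linked by the single bonds C5-C8 and C7-C2. In both members one new bond forms, C9-C6, joining the two ends of the chain, and no bond breaks. In the same step, C8-C6, C2-C5 and C9-C7 each drops to a single bond, and C5-C8 and C7-C2 each rises to a double bond. The varied group therefore sits on one of the two atoms of the new bond. Each product is a cyclohexadiene, a carbocyclic ring of six atoms with two conjugated double bonds. In that ring, C6 holds one hydrogen and the group, and C9 is a methylene carbon.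

Both members' barriers are counted from the reactant at its lowest located minimum; two barriers that lie 1.0 kcal/mol or less apart count as too close to call; the barriers are told in electronic energy, all of them at B3LYP-D3(BJ)/def2-SVP; the geometries come from the gas phase for both media.

The trimethylsilyl member's barrier stands at 27.9 kcal/mol and the acetyl member's at 29.9 kcal/mol in the gas phase: the two lie 2.0 kcal/mol apart, and the trimethylsilyl member has the lower barrier.

In a conductor-like polarizable continuum model of toluene the calculation gives 28.3 kcal/mol for the trimethylsilyl member and 29.9 kcal/mol for the acetyl member; the gap is 1.6 kcal/mol, and the lower barrier is the trimethylsilyl member's.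

Going from the gas phase to the conductor-like model of toluene, the barrier of the trimethylsilyl member moves by +0.4 kcal/mol, that of the acetyl member by 0.0 kcal/mol: the gap (the acetyl member's barrier less the trimethylsilyl member's) goes from +2.0 kcal/mol to +1.6 kcal/mol and so moves by 0.4 kcal/mol.

Taking the counted pairs of the class together, 108 pairs of 88 reactions, a gap moves by 0.1 kcal/mol in the median where a barrier moves by 0.1 kcal/mol (sizes alone), and by 0.3 kcal/mol or less in eight pairs of ten; 74 of the pairs have a gap that is called in the gas phase: in the conductor-like model of toluene the order is kept in 70 of these, turned round in none and too close to call in 4; this pair is among those counted.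

Where a further pair of the class comes in, the gap in the conductor-like model of toluene is estimated as the gap in the gas phase, plus or minus 0.3 kcal/mol in eight cases of ten; a barrier by itself moves by 0.1 kcal/mol in the median, no further than a gap (0.1 kcal/mol); what is counted is how the change of medium carries through a pair, not the error of the continuum model.

For this pair the gap's move is 0.4 kcal/mol: beyond the 0.3 kcal/mol of eight in ten; the pair's order holds: the trimethylsilyl member has the lower barrier in the gas phase and in the conductor-like model of toluene.

How often such an estimate holds was counted on some computed cases of the class; for further cases it may hold less often.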